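`O=[N+]([O-])c1cccc(/[C:3]([CH:8]=[CH2:4])=[CH:1]/[CH:2]=[C:6]=O)c1`

A: C6-C4 is the one bond that has to be made, and no bond has to be broken. Here is the step as drawn: `O=[N+]([O-])c1cccc(/[C:3]([CH:8]=[CH2:4])=[CH:1]/[CH:2]=[C:6]=O)c1>>O=[N+]([O-])c1cccc([C:3]2=[CH:8][CH2:4][C:6](=O)[CH:2]=[CH:1]2)c1`

B: Read the atoms off for me, starting at C6.

A: C6 is the ketene carbon, double-bonded to its oxygen and to C2. C2 is joined to C1, C1 is double-bonded to C3, and C3 bears the aryl ring with the nitro group meta to it. C3 also bears C8, and C8 is double-bonded to C4, the methylene end of the vinyl group.

B: Now the right-hand side of the arrow. The product as drawn holds a new ring of six carbons with a carbonyl oxygen on it.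

A: Walk round it: C4, C8, C3, C1, C2, C6, and back to C4. C2-C1 rises to a double bond and C3-C8 rises to a double bond. C6-C2 drops to a single bond, C1-C3 drops to a single bond, and C8-C4 drops to a single bond.

B: As drawn, from left to right, this step is a six-electron ring closure of a dienylketene to a cyclohexa-2,4-dienone.

A: Along the path the bonds change in one stage. For the numbers, the conventions come next. What follows is electronic energy at B3LYP-D3(BJ)/def2-SVP in the gas phase wherever nothing else is named, with each barrier counted from the minimum at the reactant end of the path. Charges are IAO charges and bond orders are Wiberg bond orders in the IAO basis.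

B: Where does the transition state lie?

A: The transition state lies at 39% of the stretch of the path in which the bonds change.

B: And C6-C4 there: how long is it, what is its bond order, and where does the energy stand?

A: 39% into the stretch of the path in which the bonds change, the electronic energy at B3LYP-D3(BJ)/def2-SVP in the gas phase stands at 7.0 kcal/mol above the minimum at the reactant end of the path; C6-C4 is 2.19 Å long (bond order 0.28).

B: How far have the bond changes come at the transition state?

A: Judged by how far the bond changes have come, the transition state is early.

B: How high is the barrier?

A: The climb comes out as a barrier of 7.0 kcal/mol in electronic energy above the minimum at the reactant end of the path at B3LYP-D3(BJ)/def2-SVP in the gas phase. The same climb comes out as a barrier of 10.9 kcal/mol in electronic energy above the minimum at the reactant end of the path at ωB97M-V/def2-TZVP//B3LYP-D3(BJ)/def2-SVP in the gas phase.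

B: Where along the stretch does C6-C4 reach the midpoint of its change?

A: C6-C4 is half changed at 55% of the stretch of the path in which the bonds change.

B: Stay with C6-C4, then, and with the ring atoms C4 and C6.

A: 97% into the stretch of the path in which the bonds change, the electronic energy at B3LYP-D3(BJ)/def2-SVP in the gas phase stands at 20.1 kcal/mol below the minimum at the reactant end of the path; C6-C4 is 1.63 Å long (bond order 0.91). The point at 97% of that stretch is not the path's end: its energy stands 7.4 kcal/mol above the minimum at the product end of the path. The step shows a reaction energy of -27.5 kcal/mol in electronic energy between the minima at the two ends of the path at B3LYP-D3(BJ)/def2-SVP in the gas phase.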